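`C=[C:5]([NH:7]C)[C@@:8](C)(N)[C:4]#N`

The ring of four reacting atoms at the saddle point runs from N7 through C5, C8 and C4 back to N7, in this reaction: `C=[C:5]([NH:7]C)[C@@:8](C)(N)[C:4]#N>>C=[C:5]=[C:8](C)N.C[NH:7][C:4]#N`. A carbon-nitrogen bond forms, a carbon-carbon bond breaks, a carbon-nitrogen bond breaks and a carbon-carbon single bond becomes a double bond: this pattern the step shares with the other members of its class, steps that start from one molecule, all from two public data sets, all recomputed at one level. Of a structure only the changing bonds, and which of them have an atom in common, decide on membership; 10 non-hydrogen atoms is the largest member's size. The reactant is an open-chain molecule with two bonded carbons, C5 and C8, at its centre. C5 is an alkene carbon: a double bond joins it to a terminal methylene group, and single bonds join it to N7 and C8. N7 is a secondary amine nitrogen and bears a methyl group and one hydrogen. C8 is a stereocentre with four different substituents: a methyl group, an amino group, C5 and the cyano carbon C4. C4 is triply bonded to its nitrogen. The new bond N7-C4 joins the cyano carbon to the amine nitrogen. C8-C4 breaks, and N7-C5 breaks. C8-C5 rises to a double bond. Two molecules result. One is the allene `C=[C:5]=[C:8](C)N`, in which C5 bears two double bonds, one to the methylene carbon and one to C8. The other is `C[NH:7][C:4]#N`, a cyanamide, in which N7 now bears the cyano group.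

The two barriers are taken from the minimum at the reactant end of the path; one level serves throughout, B3LYP-D3(BJ)/def2-SVP in the gas phase, for geometries and harmonic frequencies too; in this class one molecule passes through the saddle point. To the electronic barrier is added the change in zero-point energy, the energy that a molecule's vibrations keep even at absolute zero. This step's barrier: 85.6 kcal/mol in electronic energy, 82.4 kcal/mol with zero-point energy; the correction is -3.2 kcal/mol. Over 387 counted steps of the class: a median correction of -2.6 kcal/mol, -3.4 kcal/mol to -1.6 kcal/mol for four in five; this step's correction lies inside that range. Taking 2.6 kcal/mol off the electronic barrier of each of these steps gave the one with zero-point energy to within 1.0 kcal/mol in at least four cases in five: the margin to keep. Here: 85.6 kcal/mol less 2.6 kcal/mol leaves 83.0 kcal/mol, against 82.4 kcal/mol computed: 0.6 kcal/mol apart, inside the margin.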